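Read the drawing before anything else: `Clc1ccc(NC(=O)N[C@@H]2CCC=C2C)[c:1]([O-:6])c1S(C1CC2(C1)COC2)(=O)=O.[Br:9][CH2:2]C=C>>[O:6]([CH2:2]C=C)[c:1]1c(ccc(c1S(C1CC2(C1)COC2)(=O)=O)Cl)NC(N[C@H]1C(C)=CCC1)=O.[Br-:9]`. On the left, O6 carries the negative charge and sits on the ring carbon C1. One ring neighbour of C1 bears the urea nitrogen and the other bears the sulfonyl group, with the chlorine on the next ring carbon along. Away from the reacting atoms, the urea leads to a five-membered ring with a methyl on its double bond, and the sulfonyl group carries a four-membered ring that shares one carbon with an oxetane. In the allyl bromide, C2 is a methylene carbon that bears Br9 and stands next to the vinyl group. Between the two sides, O6-C2 forms and C2-Br9 breaks. In kind, the step is a displacement of halide from an alkyl halide by an aryloxide.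

As a synthetic chemist, I want one figure for this step. How high is the barrier, then? Is there one height, or several, depending on the energy used and the place where the count begins?

For all that comes next, the scale is gas-phase electronic energy, from the separate molecules, unless said otherwise. Energies and coordinates were taken from a neural network potential named OrbMol v2. Bare electronic energy puts the step at a barrier that comes to 5.9 kcal/mol above the isolated molecules, in electronic energy. The barrier belongs to one initial conformer.

Now the kind of energy. The treatment of low modes after Grimme gives each vibration an entropy between that of a harmonic oscillator and that of a free rotor, closer to the rotor the softer the vibration, while zero-point energy and enthalpy stay harmonic. Free energy gives the step a barrier that comes to 21.1 kcal/mol above the isolated molecules, in free energy (1 atm, 298 K, low modes treated after Grimme). Set side by side, the barrier measured from the separate molecules climbs by 15.2 kcal/mol as free energy is used instead of electronic energy.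

From where is the barrier counted? Two partners offer a second zero. Back in electronic energy, that zero gives the step a barrier that comes to 18.9 kcal/mol above the complex of the two partners, in electronic energy. Put as a gap, from the partners' complex the electronic barrier is 13.0 kcal/mol higher than from the separate molecules. In free energy, the same zero gives the step a barrier that comes to 20.6 kcal/mol above the two partners' complex, in free energy. The potential stands in for ωB97M-V/def2-TZVPD.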